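`CCC[C:9]([CH:1]=[CH2:8])=[CH2:6].NC(=O)[CH:7]=[CH2:3]`

A propyl chain sits on C9, the inner diene carbon that is bonded to both C1 and C6. C8 lies at the far end of the C1 double bond. A carbamoyl group sits on C7, and its neighbour C3 is a bare methylene end.

What do these two molecules make? The reaction as drawn is `CCC[C:9]([CH:1]=[CH2:8])=[CH2:6].NC(=O)[CH:7]=[CH2:3]>>CCC[C:9]1=[CH:1][CH2:8][CH2:3][C@H:7](C(N)=O)[CH2:6]1`. C8-C3 forms and C6-C7 forms, so a six-membered ring closes. C1-C9 rises to a double bond, while C8-C1, C9-C6 and C3-C7 each drop to a single bond. As drawn, from left to right, this step is a Diels-Alder reaction.

How hard should that be? The forecaster reasoned that the carbamoyl group would pull electron density out of the C3-C7 double bond. It reasoned that the propyl group would push density toward C6. Both effects should trim the barrier below that of an unsubstituted diene and ethylene. The forecaster judged an amide to be a weaker acceptor than an ester or aldehyde, so it expected the trimming to stay small. The forecaster argued that trading two pi bonds for two sigma bonds should make the step strongly exothermic. It expected the lost conjugation between the amide and the alkene to eat part of that gain.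

How high is the climb? The setting, unless another is named: electronic energy, ωB97M-V/def2-TZVP//B3LYP-D3(BJ)/def2-SVP, the gas phase, with a barrier measured from the separated molecules. The calculation gives a barrier of 16.6 kcal/mol above the separated molecules, in electronic energy at ωB97M-V/def2-TZVP//B3LYP-D3(BJ)/def2-SVP in the gas phase. The blind forecast of 19.0 kcal/mol for the barrier in electronic energy above the separated molecules at ωB97M-V/def2-TZVP//B3LYP-D3(BJ)/def2-SVP in the gas phase lies 2.4 kcal/mol over the calculated value.

From where is that climb counted? The separated molecules are one possible zero, and the complex of the two molecules is another. Seen from the second zero, the saddle point carries a barrier of 20.6 kcal/mol above the complex of the two partners, in electronic energy at ωB97M-V/def2-TZVP//B3LYP-D3(BJ)/def2-SVP in the gas phase. The gap between the two zeros has a figure of its own: counted from the complex of the two partners the barrier in electronic energy at B3LYP-D3(BJ)/def2-SVP in the gas phase is 5.1 kcal/mol higher than counted from the separated molecules. The depth of the complex is no sharp number here: in a double-zeta basis close partners borrow each other's basis functions, and that lowers both the complex and the transition state by a few kcal/mol against the separated molecules.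

What happens when the geometries stay and only the method for the energy is swapped? With the saddle point and the minima on both sides kept as optimised at B3LYP-D3(BJ)/def2-SVP, the barrier in electronic energy above the separated molecules in the gas phase comes to 9.7 kcal/mol at B3LYP-D3(BJ)/def2-SVP, 9.7 kcal/mol at B3LYP-D3(BJ)/6-31G(d), 14.0 kcal/mol at B3LYP-D3(BJ)/def2-TZVP, 12.3 kcal/mol at M06-2X/6-31G(d) and 16.6 kcal/mol at ωB97M-V/def2-TZVP. Beside the method of the optimisation, from B3LYP-D3(BJ)/def2-SVP to B3LYP-D3(BJ)/6-31G(d)//B3LYP-D3(BJ)/def2-SVP the barrier, counted from the separated molecules, moves by 0.0 kcal/mol: the two values count as about the same; both barriers are in electronic energy in the gas phase. Next, with B3LYP-D3(BJ)/def2-SVP as the reference, B3LYP-D3(BJ)/def2-TZVP//B3LYP-D3(BJ)/def2-SVP gives a barrier, counted from the separated molecules, that is 4.3 kcal/mol higher, in electronic energy in the gas phase. A third comparison brings in another functional: with B3LYP-D3(BJ)/def2-SVP as the reference, M06-2X/6-31G(d)//B3LYP-D3(BJ)/def2-SVP gives a barrier, counted from the separated molecules, that is 2.6 kcal/mol higher, in electronic energy in the gas phase.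

And a continuum around the molecules? Two models of acetonitrile come first: at B3LYP-D3(BJ)/def2-SVP, in electronic energy, a conductor-like polarizable continuum model of acetonitrile in place of the gas phase raises the barrier, counted from the separated molecules, by 1.4 kcal/mol; at B3LYP-D3(BJ)/def2-SVP, in electronic energy, the SMD (solvation model based on density) continuum model of acetonitrile in place of the gas phase raises the barrier, counted from the separated molecules, by 1.1 kcal/mol. Toluene receives the same two treatments: at B3LYP-D3(BJ)/def2-SVP, in electronic energy, a conductor-like polarizable continuum model of toluene in place of the gas phase moves the barrier, counted from the separated molecules, by 0.8 kcal/mol: the two values count as about the same; at B3LYP-D3(BJ)/def2-SVP, in electronic energy, the SMD (solvation model based on density) continuum model of toluene in place of the gas phase moves the barrier, counted from the separated molecules, by 0.9 kcal/mol: the two values count as about the same.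

Where does the step lead? The path has a -37.1 kcal/mol reaction energy between the minima at the two ends of the path, in electronic energy at ωB97M-V/def2-TZVP//B3LYP-D3(BJ)/def2-SVP in the gas phase. It also has a -36.1 kcal/mol reaction energy between the minima at the two ends of the path, in electronic energy at B3LYP-D3(BJ)/def2-SVP in the gas phase. The step has a -47.9 kcal/mol reaction energy between the separate, relaxed molecules of the two sides, in electronic energy at ωB97M-V/def2-TZVP//B3LYP-D3(BJ)/def2-SVP in the gas phase. The blind forecast of -40.0 kcal/mol for the reaction energy in electronic energy between the separate, relaxed molecules of the two sides at ωB97M-V/def2-TZVP//B3LYP-D3(BJ)/def2-SVP in the gas phase lies 7.9 kcal/mol over the calculated value.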